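`n1c(/C=[CH:3]/[c:5]2n[n:2][c:10](-[c:4]3[cH:6]cc(F)cc3)[n:9]2-[c:7]2[c:13](ccc[cH:8]2)[Cl:11])oc(-c2ccnc(O)c2)n1`

The part that moves here is the single bond N9-C7, which joins the central triazole ring to the chlorophenyl ring. `n1c(/C=[CH:3]/[c:5]2n[n:2][c:10](-[c:4]3[cH:6]cc(F)cc3)[n:9]2-[c:7]2[c:13](ccc[cH:8]2)[Cl:11])oc(-c2ccnc(O)c2)n1` What happens here is the passage of two joined aromatic rings through a common plane. Next to the axis, C5 bears an alkene or imine carbon, C10 bears an aryl ring, C13 bears a chlorine and C8 bears a hydrogen. A neural network potential named OrbMol v2 supplied both geometries and energies. Going through the plane brings C5 past C8 and C10 past C13.

The forecaster looked at the drawing and the motion alone, and noted that the chlorophenyl ring had one blocked position at C13 and one open position at C8. The forecaster judged that the two rings began almost square to each other, with conjugation across N9-C7 too weak to compete with the crowding on both sides, and placed the twist a little short of square, where the chlorine could settle into an offset contact with the fluorophenyl ring. The flat form looked very unfavourable, with the chlorine on C13 pushing past C10 and the first atoms of the fluorophenyl ring while H8 on C8 ran into the vinyl group on C5. The forecaster took the chlorine contact to dominate the cost. Several reliefs were counted: the fluorophenyl ring could turn to offer the chlorine a thin profile, the outer angles of the triazole ring were wide, the bonds at N9 and C7 could bend out of plane, and the vinyl group could rotate H3 away from H8. Even so, the axis resembled a hindered aryl-azole link with three ortho-type groups, and the forecaster committed to a substantial barrier and a distorted transition region that was not truly planar.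

Now for what the calculation found. The potential mimics ωB97M-V with def2-TZVPD. Take the geometry first. The twist about N9-C7 is about 70° at the start, 10° at the saddle point and about 70° at the end. The guess of 78° for the twist at the start was about 8° too wide. The torsion C5-N9-C7-C13 is 176° at the saddle. Where C5 passes C8, the nearest approach is H3···H8 at 2.05 Å. At the saddle point, where C10 meets C13, C4···Cl11 is down to 2.89 Å. At the transition state the angle N9-C7-C8 comes to 117°; it is 120° at the start and 120° at the end. C3-C5 turns as well on the way, and C10-C4 turns as well on the way.

Now the energy. Values are gas-phase electronic energy, measured from the starting form. The path passes through a saddle point 29.3 kcal/mol above the start. The barrier comes from one initial conformer. The guess of 25.0 kcal/mol for the barrier came out 4.3 kcal/mol too low. The end lies at 0.0 kcal/mol against the start, which counts as level. Only this passage was computed, not the one that brings C5 past C13.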